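`O=C[c:5]1nc[cH:6][n:8][n:3]1.CC(=O)c1ccc([C:4]#[CH:1])cc1`

Let us begin with what the drawing gives us. One partner is a six-membered ring holding three nitrogen atoms, and it bears a formyl group. That formyl group sits on C5, whose ring neighbours are N3 and a further ring nitrogen. Across the ring stands C6, a ring carbon with one hydrogen, bonded to N8, and N3 and N8 are bonded to each other. The other partner is a terminal alkyne: C1 carries the hydrogen, and C4 carries a benzene ring with an acetyl group para to the alkyne.

Here is the step on the board: `O=C[c:5]1nc[cH:6][n:8][n:3]1.CC(=O)c1ccc([C:4]#[CH:1])cc1>>CC(=O)c1ccc(-[c:4]2[cH:6]cn[c:5](C=O)[cH:1]2)cc1.[N:8]#[N:3]`. Reading across the arrow, C5-C1 forms, C6-C4 forms, and C5-N3 and N8-C6 break. N3 and N8 leave as dinitrogen. What stays behind is a six-membered ring with one nitrogen atom, carrying the formyl group and the aryl ring.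

The step drawn here, read from left to right, is a Diels-Alder reaction of a triazine or pyridazine with an alkyne in which dinitrogen leaves in the same kinetic step. From the saddle point the path followed at this level leads down to the aromatic ring and dinitrogen and passes the bicyclic adduct's geometry without stopping at a minimum.

How high is the climb to this saddle point? And from which starting point do we count it? What follows is electronic energy at ωB97M-V/def2-TZVP on geometries from B3LYP-D3(BJ)/def2-SVP in the gas phase, with each barrier counted from the separated molecules, wherever nothing else is named. For the saddle point of this step, the calculation gives a 22.4 kcal/mol barrier at ωB97M-V/def2-TZVP//B3LYP-D3(BJ)/def2-SVP in the gas phase, in electronic energy, above the separated molecules.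

The two partners also form a complex, and that minimum at the reactant end of the path is a starting point of its own. Taken from there, the same saddle point carries a 31.1 kcal/mol barrier at ωB97M-V/def2-TZVP//B3LYP-D3(BJ)/def2-SVP in the gas phase, in electronic energy, above the complex of the two partners. How far apart do the two zeros lie? In the calculation, counted from the complex of the two partners the barrier in electronic energy at B3LYP-D3(BJ)/def2-SVP in the gas phase is 11.5 kcal/mol higher than counted from the separated molecules. Keep basis-set superposition in mind: with a double-zeta basis, partners that sit close use each other's basis functions, so the complex and the saddle point both come out a few kcal/mol too low relative to the separated molecules.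

Now we leave the structures alone and change only the way their energies are evaluated. What do we read from one method to the next? Level after level on the same structures (the saddle point and the minima on both sides, from B3LYP-D3(BJ)/def2-SVP), the barrier in electronic energy above the separated molecules in the gas phase reads 19.3 kcal/mol at B3LYP-D3(BJ)/def2-SVP, 27.1 kcal/mol at B3LYP/6-31G(d), 21.7 kcal/mol at B3LYP-D3(BJ)/def2-TZVP and 22.4 kcal/mol at ωB97M-V/def2-TZVP. How does each of these stand against the level that produced the geometries? In the one case, going from B3LYP-D3(BJ)/def2-SVP to B3LYP/6-31G(d)//B3LYP-D3(BJ)/def2-SVP, in electronic energy in the gas phase, raises the barrier, counted from the separated molecules, by 7.8 kcal/mol, and in the other, going from B3LYP-D3(BJ)/def2-SVP to B3LYP-D3(BJ)/def2-TZVP//B3LYP-D3(BJ)/def2-SVP, in electronic energy in the gas phase, raises the barrier, counted from the separated molecules, by 2.4 kcal/mol.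

Where the step leads is the last question on our board. The path ends with a reaction energy of -99.6 kcal/mol at ωB97M-V/def2-TZVP//B3LYP-D3(BJ)/def2-SVP in the gas phase, in electronic energy, between the minima at the two ends of the path. We also have a reaction energy of -95.6 kcal/mol at B3LYP-D3(BJ)/def2-SVP in the gas phase, in electronic energy, between the minima at the two ends of the path.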